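`C/[CH:4]=[CH:3]\[CH:5]=[CH2:9].c1coc([CH:8]=[O:2])n1`

Two new bonds have to be made in this step, C9-C8 and C4-O2: `C/[CH:4]=[CH:3]\[CH:5]=[CH2:9].c1coc([CH:8]=[O:2])n1>>C[C@H:4]1[CH:3]=[CH:5][CH2:9][C@H:8](c2ncco2)[O:2]1`. C8-O2 drops to a single bond. C9-C5 drops to a single bond, C3-C4 drops to a single bond, and C5-C3 rises to a double bond. In the drawn product a ring of six atoms has closed, with C4 carrying the methyl group and C8 carrying the five-membered ring of oxygen and nitrogen. The step drawn here, read from left to right, is a hetero-Diels-Alder reaction of a diene with a heterodienophile. At the transition state the reacting atoms form a ring of six atoms, and the shape is endo.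

How high is the barrier of this step? Which kind of energy should a chemist read it in, and from which starting point is it counted? One saddle point can carry several correct numbers, so each number needs its label.

To begin with a plain convention, here the level is ωB97M-V/def2-TZVP//B3LYP-D3(BJ)/def2-SVP in the gas phase, energies are told in electronic energy and a barrier is measured from the separated molecules, save where something else is named. The calculation places the saddle point at a barrier of 25.3 kcal/mol at ωB97M-V/def2-TZVP//B3LYP-D3(BJ)/def2-SVP in the gas phase, in electronic energy, above the separated molecules. Now go through the kinds of energy in turn. With zero-point energy included, the climb comes out as a barrier of 27.1 kcal/mol at ωB97M-V/def2-TZVP//B3LYP-D3(BJ)/def2-SVP in the gas phase, in electronic energy with zero-point energy, above the separated molecules. Enthalpy is the next stop, at a barrier of 26.2 kcal/mol at ωB97M-V/def2-TZVP//B3LYP-D3(BJ)/def2-SVP in the gas phase, in enthalpy, above the separated molecules.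

The next kind of climb is the one that connects a barrier to a rate: the difference between the transition state and the starting point at a stated temperature and standard state. With harmonic vibrations, the computed value is a barrier of 40.5 kcal/mol at ωB97M-V/def2-TZVP//B3LYP-D3(BJ)/def2-SVP in the gas phase, in free energy (harmonic, 1 atm), above the separated molecules. The low modes can be handled after Grimme, and the calculation then has a barrier of 41.1 kcal/mol at ωB97M-V/def2-TZVP//B3LYP-D3(BJ)/def2-SVP in the gas phase, in free energy (low modes after Grimme, 1 atm), above the separated molecules. The standard state is the final setting, and the two treatments then give a barrier of 38.6 kcal/mol at ωB97M-V/def2-TZVP//B3LYP-D3(BJ)/def2-SVP in the gas phase, in free energy (harmonic, 1 M), above the separated molecules and a barrier of 39.3 kcal/mol at ωB97M-V/def2-TZVP//B3LYP-D3(BJ)/def2-SVP in the gas phase, in free energy (low modes after Grimme, 1 M), above the separated molecules.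

Every one of those figures starts from the separated molecules. The two partners can also sit together as a complex, which is the minimum at the reactant end of the path. Counted from there, the electronic climb is a barrier of 28.4 kcal/mol at ωB97M-V/def2-TZVP//B3LYP-D3(BJ)/def2-SVP in the gas phase, in electronic energy, above the complex of the two partners. The enthalpy from that same start is a barrier of 27.8 kcal/mol at ωB97M-V/def2-TZVP//B3LYP-D3(BJ)/def2-SVP in the gas phase, in enthalpy, above the complex of the two partners. The free energy from that start is a barrier of 31.8 kcal/mol at ωB97M-V/def2-TZVP//B3LYP-D3(BJ)/def2-SVP in the gas phase, in free energy (harmonic, 1 M), above the complex of the two partners.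

How far apart do the two starting points lie? On the geometry level, counted from the complex of the two partners the barrier in electronic energy at B3LYP-D3(BJ)/def2-SVP in the gas phase is 4.8 kcal/mol higher than counted from the separated molecules. Keep basis-set superposition in mind: with a double-zeta basis, partners that sit close use each other's basis functions, so the complex and the saddle point both come out a few kcal/mol too low relative to the separated molecules.

And where does the step lead? The step has a -22.6 kcal/mol reaction energy at B3LYP-D3(BJ)/def2-SVP in the gas phase, in electronic energy, between the minima at the two ends of the path. The ring closure shows a -27.4 kcal/mol reaction energy at ωB97M-V/def2-TZVP//B3LYP-D3(BJ)/def2-SVP in the gas phase, in electronic energy, between the minima at the two ends of the path.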